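In `C[C:4](C)=[C:6]=O.C1[CH:7]=[CH:1]1>>C[C:4]1(C)[C:6](=O)[C@@H:7]2C[C@H:1]12` the bonds to be made are C4-C1 and C6-C7, and C4-C6 and C7-C1 each drop to a single bond. As drawn, from left to right, this step is a [2+2] cycloaddition of a ketene with an alkene to a cyclobutanone. The ketene is dimethylketene, `C[C:4](C)=[C:6]=O`: C4 carries two methyl groups and is double-bonded to C6, the central carbon, which also carries the oxygen. The alkene is cyclopropene, `[CH:1]1=[CH:7]C1`, a three-membered ring in which C7 and C1 each bear one hydrogen and are linked through a methylene carbon. The product, `C[C:4]1(C)[C:6](=O)[C@@H:7]2C[C@@H:1]21`, has a new four-membered ring of C4, C6, C7 and C1, which shares the C7-C1 bond with the three-membered ring; C4 now bears its two methyl groups between C6 and C1, and C6 is a ketone carbon between C4 and C7. Counted from the separated molecules: electronic energies, gas phase, geometries from B3LYP-D3(BJ)/def2-SVP throughout. Between B3LYP-D3(BJ)/def2-SVP and B3LYP-D3(BJ)/def2-TZVP this step's barrier moves by +2.5 kcal/mol: from 14.0 kcal/mol to 16.5 kcal/mol. That move has a median of +2.8 kcal/mol in its class (80 steps computed alike) and runs from +2.0 kcal/mol to +4.0 kcal/mol in eight of ten: this step lies inside that span. On a next step computed alike the B3LYP-D3(BJ)/def2-SVP barrier and the class's median together estimate the barrier that B3LYP-D3(BJ)/def2-TZVP would give, allowance 1.2 kcal/mol: among the steps counted the allowance covered eight of ten or more. The bare distance between this step's two barriers is 2.5 kcal/mol; the class's median added gives a sum of 16.8 kcal/mol, 0.3 kcal/mol away: within the allowance. The 80 steps counted include this step.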